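`FC(F)(F)O[C:3](/[CH:1]=[CH:4]/CCCC[CH:6]=[CH2:9])=[CH2:2]`

Two bonds have to be made here, C4-C6 and C2-C9, and you can find both atom pairs in this step: `FC(F)(F)O[C:3](/[CH:1]=[CH:4]/CCCC[CH:6]=[CH2:9])=[CH2:2]>>FC(F)(F)O[C:3]1=[CH:1][C@H:4]2CCCC[C@H:6]2[CH2:9][CH2:2]1`. The step drawn here, read from left to right, is an intramolecular Diels-Alder reaction.

What is the molecule on the left? It is one open chain. At one end you have a diene, with the double bonds C3-C2 and C4-C1 joined through C1-C3. At the other end you have an isolated double bond, C6-C9. Four methylene groups link C4 to C6, and the double bond C4-C1 is drawn trans.

What sits at the atoms that take up the new bonds? C2 and C9 are methylene ends, each with two hydrogens. C4 and C6 each carry one hydrogen and one end of the methylene link. C3, inside the diene, bears the trifluoromethoxy group through its oxygen.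

And on the right? You again have one molecule, now with two rings of six atoms that share the new bond C4-C6. One ring runs through C3, C1, C4, C6, C9 and C2, and the other holds C4, C6 and the four methylene groups. C2 and C9 are now methylene groups of the ring, joined by the second new bond. C4 and C6 are drawn as stereocentres.

Which bonds are gone? No bond between labelled atoms breaks outright. C3-C2 drops to a single bond, as do C4-C1 and C6-C9, and C1-C3 rises to a double bond.

Geometries, harmonic frequencies and energies are all computed at B3LYP-D3(BJ)/def2-SVP in the gas phase; the two reaction energies told here are taken between the reactant and the product, each at its lowest located minimum, as the product side's energy less the reactant side's; the class is one in which one molecule becomes another; each species counts as an ideal gas at 1 atm, 298.15 K. For this step the calculation gives a reaction energy of -42.6 kcal/mol in electronic energy and of -33.3 kcal/mol in free energy: its correction is +9.3 kcal/mol. The correction splits into +2.8 kcal/mol from zero-point energy and thermal enthalpy and +6.5 kcal/mol from the entropy term. Across all classes, over 14,077 computed steps in which one molecule becomes another (none larger than 26 non-hydrogen atoms), the correction has a median of 0.0 kcal/mol, and four in five lie between -1.7 kcal/mol and +2.8 kcal/mol; where no class is known, nothing is added to the electronic reaction energy; keep a margin of 2.8 kcal/mol. Narrowed to this class (360 counted steps) the median correction is +7.5 kcal/mol and four in five fall between +6.3 kcal/mol and +9.1 kcal/mol; this step lies over that range. The reaction energy in free energy of a further step of this class is estimated by its electronic reaction energy plus 7.5 kcal/mol, the margin being 1.6 kcal/mol (how far that range reaches from its median); what the margin covers is the correction's spread, not the error of a reaction energy. Here the rule by the count of molecules leaves -42.6 kcal/mol as it stands, and the calculation gives -33.3 kcal/mol: a gap of 9.3 kcal/mol, outside that rule's margin of 2.8 kcal/mol. By the class's median, -42.6 kcal/mol plus 7.5 kcal/mol, the estimate for this step is -35.1 kcal/mol: a gap of 1.8 kcal/mol to the computed -33.3 kcal/mol, outside the class's margin of 1.6 kcal/mol; the nearer estimate is the class's.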